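The ring in which the bonds change has five reacting atoms at the exo transition state of `CC[N+:9](=[CH2:6])[O-:3].C[C:2]([N+](=O)[O-])=[CH2:7]>>CC[N:9]1[CH2:6][C@:2](C)([N+](=O)[O-])[CH2:7][O:3]1`. Three of these atoms come from the nitrone `[CH2:6]=[N+:9]([O-:3])CC`: C6, N9 and O3. The remaining two, C2 and C7, come from the alkene `C=C(C)[N+](=O)[O-]`.

Start with the nitrone as drawn. N9 carries the ethyl group and a formal positive charge. It is joined to the methylene carbon C6 by a double bond and to O3 by a single bond, and O3 bears a formal negative charge. C6 and O3 are therefore the two ends of a chain of three atoms with N9 at its centre, and each end has a new bond to make.

Now the alkene. C2 bears a methyl group and a nitro group, and its double bond runs to C7, a methylene end with no substituent. These two carbons are the atoms that the ends of the nitrone chain have to meet, and two pairings can be drawn for them.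

The product `CC[N:9]1[CH2:6][C@:2](C)([N+](=O)[O-])[CH2:7][O:3]1` tells which pairing this step takes. C6 is bonded to C2, the substituted carbon, and O3 is bonded to the methylene carbon C7. Read round the drawn product, the five-membered ring runs N9, C6, C2, C7, O3 and back to N9, with the oxygen and the nitrogen as neighbours. C2 is now a quaternary stereocentre, with the methyl group, the nitro group and the two ring methylene carbons as its four substituents. N9 keeps its ethyl group and carries no formal charge in the product, and neither does O3. The nitro group is drawn the same way on both sides of the arrow, and none of its bonds is among those that change.

No structure was relaxed in a solvent: each number there rests on single points at the gas-phase geometries and is set against the gas phase; energies are electronic, at B3LYP-D3(BJ)/def2-SVP, the barrier counted from the complex of the two partners; 0.5 kcal/mol or less counts as about the same. For this exo transition state the calculation gives a barrier of 11.1 kcal/mol in the gas phase. The conductor-like model lowers the barrier by 0.6 kcal/mol in acetonitrile and lowers it by 0.3 kcal/mol in toluene: the second counts as about the same as in the gas phase. SMD lowers the barrier by 0.9 kcal/mol in acetonitrile and lowers it by 0.1 kcal/mol in toluene: the second counts as about the same as in the gas phase. For each solvent the two continuum models, the conductor-like one and SMD, give barriers within 0.5 kcal/mol of each other. The charges are IAO charges. The labelled atoms are C6, N9 and O3 of the nitrone and C2 and C7 of the alkene: C6-C2 forms, O3-C7 forms, C6-N9 drops to a single bond, C2-C7 drops to a single bond, and N9-O3 is drawn as a single bond on both sides. The labelled atoms bear 0.38 e less charge, whatever its sign, at the transition state than at the reactant end of the path. Of every 100 steps computed alike whose labelled atoms bear over 0.10 e less charge, signs aside, at the transition state, acetonitrile in the conductor-like model lowers the barrier in 31, leaves it about the same in 37 and raises it in 32: this step is one of the 31 with the lower barrier; in SMD acetonitrile lowers this step's barrier.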